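`[CuH:1]<-1(<-[P](C)(C)C)(<-[CH:2](Cc2cc(ccc2OC)/C=C/C(=O)/C=C/c2c(Br)ccc(Br)c2)=[CH2:4]1)<-[P](C)(C)C`

On both sides of the step the dienone stays as drawn: a ketone flanked by its alkenes, with the dibromophenyl group at one end and, at the other, the aryl ring that bears the methoxy group. The methoxy group sits next to the methylene link that joins this ring to C2, and that link also stays in place. The change lies entirely at the copper end of the link, in this copper hydride alkene complex: `[CuH:1]<-1(<-[P](C)(C)C)(<-[CH:2](Cc2cc(ccc2OC)/C=C/C(=O)/C=C/c2c(Br)ccc(Br)c2)=[CH2:4]1)<-[P](C)(C)C>>[Cu:1](<-[P](C)(C)C)(<-[P](C)(C)C)[CH2:4][CH2:2]Cc1c(ccc(/C=C/C(=O)/C=C/c2cc(Br)ccc2Br)c1)OC`. What happens here is the shift of a hydride from copper to the inner carbon of a bound alkene. The ligands on Cu1 at the start include two trimethylphosphine ligands, and the same centre holds H1 and, side-on, the alkene C2-C4. Here C4 is the terminal methylene, and C2 is the carbon that carries the link to the ring. In the drawing C2-H1 forms while Cu1-H1 and Cu1-C2 break. On the other side of the step, Cu1 carries C4 as the end of a propyl chain running to the ring, and C2 has become a methylene within that chain. The direction of addition was set by the drawing and not found by the calculation, and the direction with Cu1 on C2 is not told here. Whether the hydride would take another group of the molecule first was not examined. The complex was taken as a singlet throughout.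

The drawing leaves several matters open. How far does H1 stray from Cu1 by the time it reaches C2? Does Cu1 let C2 go early, or draw nearer first? What becomes of the alkene C2-C4 on the way? How much energy does the shift cost, and how far downhill does it end?

The structures and energies were computed with a neural network potential named OrbMol v2; the potential was trained to reproduce ωB97M-V/def2-TZVPD, and a small network, taught at that level on copper hydride insertions that leave copper on the inner carbon and on like steps at other metals, but on none that leave copper on the end carbon, corrected both geometries and energies. The geometry comes first, beginning with the moving hydrogen. At the outset Cu1-H1 is 1.60 Å, at the top 1.61 Å. C2-H1 reads 1.68 Å at the top. Around this hydrogen, the carbon framework responds as follows. Cu1-C2 is 2.26 Å at the outset and 2.13 Å at the top. At the outset C2-C4 is 1.36 Å, at the top 1.42 Å. Bond lengths at the end are left out, as too few were checked.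

The energies complete the picture. Barriers are counted from the first minimum, in gas-phase electronic energy. The shift carries a 9.2 kcal/mol barrier. The barrier is that of one starting conformer. The second minimum sits 21.5 kcal/mol below the first. The propyl copper product faces 30.7 kcal/mol for the reverse step. Zero-point energy is left out of the electronic energies, while a hydrogen moves in this step.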